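What sits beside the bond that turns in this hydantoin-bearing fluorobiaryl? Read it off the drawing: `O=C1NC(=O)[C@H:6]([c:10]2ccc[cH:1][c:9]2-[c:8]2[cH:3]ccc[c:5]2[F:4])N1`

Next to the axis, C10 bears a branched alkyl carbon, C1 bears a hydrogen, C5 bears a fluorine and C3 bears a hydrogen. The moving part is C9-C8, which joins the ring holding the hydantoin to the ring holding the fluorine. What happens here is a turn about the bond between two aromatic rings, through the plane. In the flat form C10 lines up with C3, and C1 with C5. The source of geometries and energies is the neural network potential OrbMol v2.

The forecaster reasoned that each ring carried one substituent beside the moving bond and that in this passage they lay on opposite sides, the easier of the possible flat routes. The branched hydantoin carbon pushing past the hydrogen on C3 was taken as the main cost, somewhat worse than a methyl group passing a hydrogen, though the forecaster allowed that the ring could turn its small H6 toward C3. F4 passing H1 was judged to add a further charge, and a little beyond simple addition, since both clashes strained the same central bond and splayed the same angles. Any contact lost from the twisted start, such as a ring donor or carbonyl lying over the fluoroaryl face, was counted as a small extra, while the partial conjugation gained when flat was thought to give back only a little. For the start, the forecaster pictured the rings well twisted, as in biaryls with substituents on both rings, with fluorine small enough to keep the angle short of perpendicular.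

Now turn to what the calculation found. The twist about C9-C8 goes from about 65° in the first minimum to 7° at the transition state and to about 70° in the second minimum. For the twist at the start the guess was 62°, about 3° too narrow. C9-C8 moves from 1.49 Å through 1.51 Å at the transition state to 1.49 Å. The angle C9-C8-C5 goes from 121° in the first minimum to 124° at the transition state and to 121° in the second minimum. On the edge where C10 faces C3, the closest contact at the transition state is H6···H3 at 1.69 Å. On the edge where C1 faces C5, the closest contact at the transition state is H1···F4 at 1.92 Å. The potential was fitted to reproduce ωB97M-V/def2-TZVPD.

Next come the energies. Read electronic energy, gas phase, counted from the first minimum. The path takes a climb of 17.3 kcal/mol to the saddle point. Only one starting conformer was followed. The profile also lists 15.5 kcal/mol for the reverse step. The end lies 1.8 kcal/mol above the start. The forecast of 12.5 kcal/mol for the barrier was 4.8 kcal/mol too low. The passage with C10 facing C5 was not computed.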